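The bonds at issue in `C1CN(S(c2[c:3]c(c(O)c(c2)C(=O)NCc2occc2)OC[CH:6]=[CH2:9])(=O)=O)CCC1>>c1ccoc1CNC(c1c(c2OC[C@@H:6]([CH2:9])[c:3]2c(c1)S(N1CCCCC1)(=O)=O)O)=O` are C6-C3, which forms, and C9-C6, which turns into a single bond. As drawn, no bond breaks. In the reactant, C3 is a ring carbon carrying the open valence, with no hydrogen or other substituent drawn on it. One of its ring neighbours bears the sulfonyl group with the piperidine ring; the other bears the oxygen of the allyl ether. The same ring also carries a hydroxyl group and an amide whose nitrogen holds a furylmethyl group. C6 is the inner alkene carbon, joined to the methylene group on the ether oxygen, and C9 is the terminal methylene carbon. In the product, C6 is a stereocentre within the new ring, and C9, outside that ring, carries the open valence. The step is a closure of a five-membered ring by an aryl radical on an allyl group.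

What does the double bond look like in the reactant? The computation shows C9-C6 of length 1.32 Å at the reactant end of the path. How long is C6-C3 in the transition structure, and how far has C9-C6 moved from its length in the reactant? The optimised saddle point has a C6-C3 separation of 2.31 Å at the saddle point, alongside C9-C6 measuring 1.34 Å in the transition state. Closure of the ring gives C6-C3 of length 1.53 Å at the path's end, alongside C9-C6 measuring 1.49 Å at the product end.

What is the barrier, and how much energy separates the two minima? For the energies, the zero is the starting minimum, with gas-phase free energy (1 atm, 298 K, Grimme's treatment of low modes). The source of both geometries and energies is a neural network potential named OrbMol v2. This step has a barrier of 2.5 kcal/mol. It comes with a -31.6 kcal/mol reaction energy, between the minima at either end. The path was followed from a single initial conformer. The potential approximates ωB97M-V/def2-TZVPD.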